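The ring of atoms in which the bonds change stands on the right-hand side of this reaction: `Cl[C:1](=[CH2:7])[CH:6]=[O:5].C1CO[CH:8]=[CH:3]C1>>Cl[C:1]1=[CH:6][O:5][C@@H:8]2OCCC[C@@H:3]2[CH2:7]1`. The step drawn here, read from left to right, is a hetero-Diels-Alder reaction of a heterodiene with an alkene.

The left-hand side holds two molecules. The heterodiene, `[CH2:7]=[C:1](Cl)[CH:6]=[O:5]`, is an unsaturated aldehyde whose four-atom chain runs from the methylene carbon C7 through C1 and C6 to the carbonyl oxygen O5. The alkene, `[CH:3]1=[CH:8]OCCC1`, is a six-membered cyclic enol ether with its double bond, C3-C8, inside the ring. The right-hand side holds one bicyclic molecule, `Cl[C:1]1=[CH:6][O:5][C@@H:8]2OCCC[C@@H:3]2[CH2:7]1`, in which two six-membered rings share C3-C8. Two bonds form: C7-C3 joins the methylene end of the heterodiene to the alkene, and O5-C8 joins the carbonyl oxygen to the alkene's other carbon. C7-C1, C6-O5 and C3-C8 each drops to a single bond, and C1-C6 rises to a double bond. The chlorine sits on C1, a carbon of that new double bond on the product side. The ring oxygen of the enol ether sits on C8, which as a result of the new bond to O5 bears two oxygens in the product, as an acetal carbon. C3 and C8 each carry one hydrogen and are drawn as stereocentres with defined configuration.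

The class is one in which two molecules become one; each reaction energy is the difference between the separate, relaxed molecules of the two sides: what the product side has, less what the reactant side has; energies, geometries and harmonic frequencies alike come from B3LYP-D3(BJ)/def2-SVP, gas phase; 298.15 K, every species an ideal gas at 1 atm. The correction of this step is +19.6 kcal/mol: its reaction energy is -34.5 kcal/mol in electronic energy and -14.9 kcal/mol in free energy. +15.5 kcal/mol is the entropy term by itself: two freely moving molecules have become one, which trades translation and rotation for vibration; zero-point energy and thermal enthalpy make up the other +4.1 kcal/mol of the correction. Over 22,021 computed steps of every class in which two molecules become one (up to 28 non-hydrogen atoms), the median correction is +18.1 kcal/mol, four in five from +16.1 kcal/mol to +19.7 kcal/mol; for a similar step of a class not counted here: add 18.1 kcal/mol to its electronic reaction energy; margin 2.0 kcal/mol. That margin comes from the classes counted, most of them cycloadditions, and does not hold for every class: many steps that join two molecules add only about 15 kcal/mol. Set apart as this class, 174 counted steps show a median correction of +19.1 kcal/mol, with +18.3 kcal/mol to +19.8 kcal/mol for four in five; this step's own correction lies inside that range. The finer rule puts the reaction energy in free energy of a further step of the class at its electronic reaction energy plus 19.1 kcal/mol, margin 0.8 kcal/mol, as far as that range reaches from the median; a margin here is on the correction alone, not on the reaction energy's own accuracy. The coarser rule, worked on this step, gives -16.4 kcal/mol where the calculation has -14.9 kcal/mol: 1.5 kcal/mol apart, inside the coarser rule's margin of 2.0 kcal/mol. The class's rule on this step: -34.5 kcal/mol plus 19.1 kcal/mol gives -15.4 kcal/mol, 0.5 kcal/mol from the computed -14.9 kcal/mol, inside the class's margin of 0.8 kcal/mol; the nearer estimate is the class's.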